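The question is how high the barrier of the step `n1c(nc(N2CCCC2)c2n[c:1](c(nc21)NCc1ccccc1)[Cl:7])N(C)C.[c:4]1(ccccc1)[O-:2]>>c1cccc(CNc2[c:1]([O:2][c:4]3ccccc3)nc3c(nc(nc3n2)N(C)C)N2CCCC2)c1.[Cl-:7]` stands and how long C1-O2 and C1-Cl7 are at the saddle point.

The forecaster reasoned that the neighbouring ring nitrogen and the fused bicycle should activate the chlorine-bearing carbon by spreading negative charge over several ring nitrogens, but was mistaken about that spread, as resonance puts the charge only on the neighbouring nitrogen and on ring carbons. It argued that this activation should be heavily offset. The forecaster expected the dimethylamino and pyrrolidinyl groups to push electron density into the ring system. It also expected the benzylamino group to donate directly beside the reaction centre.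

The forecaster judged phenoxide a soft, delocalised oxygen nucleophile and chloride a good leaving group. It therefore expected no deep, long-lived addition intermediate. It pictured a single transition state in which the oxygen would have largely bonded and the carbon-chlorine bond would be stretched but not yet broken.

For the height, the forecaster expected the reactants to be well stabilised by the attraction of the phenoxide oxygen to the benzylamino hydrogen. It reasoned that only part of this attraction should remain at the saddle point. It concluded that this attraction and the electron-rich ring should both raise the barrier. For the geometry, the forecaster expected a clear stretch of C1-Cl7 in the transition structure. It expected C1-O2 to stay longer there than in a finished aryl ether.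

As drawn, C1-O2 forms and C1-Cl7 breaks, with chloride as the second product. The step is an attack of an anionic nucleophile on a halogen-bearing aromatic carbon. Both energies and geometries are those of a neural network potential named OrbMol v2. Throughout, numbers mean gas-phase free energy (298 K, 1 atm, low modes treated after Grimme), counted from the two partners' complex.

The calculation shows a barrier of 16.0 kcal/mol. The blind guess of 20.0 kcal/mol for the barrier turned out 4.0 kcal/mol too high. The step also has a reaction energy of -26.5 kcal/mol, from the first minimum to the last, with the products still together as one complex. The start is one located arrangement of the partners, in one conformer, which need not be the lowest.

Next comes the structure of the saddle point. Here, Wiberg bond orders and charges come from GFN2-xTB. The computed structure has C1-O2 with a bond order of 0.55 in the transition state, C1-Cl7 with a bond order of 0.78 and C4-O2 with a bond order of 1.15. Between the two reacting molecules, the phenoxide has given up electron density at the saddle point, and the substrate has taken up electron density at the transition state.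

Now the bond to chlorine. The reactant shows C1-Cl7 measuring 1.74 Å at the path's start, and the saddle point shows a C1-Cl7 length of 1.87 Å at the saddle point. The forecast of 2.15 Å for C1-Cl7 came out 0.28 Å too long.

The bond to oxygen comes next. The product shows a C1-O2 length of 1.35 Å at the path's end, and the saddle point shows a C1-O2 separation of 1.71 Å at the transition state. The guess of 1.88 Å for C1-O2 ended up 0.17 Å too long. The potential stands in for ωB97M-V with def2-TZVPD. The energy of the saddle point was lowered by three tenths of a kcal/mol, to match DFT on similar steps.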